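Three bonds have to be made or broken across `COC(=O)[C@H:7]1O[CH2:5][CH:1]=[CH:9]1>>COC(=O)[c:7]1o[cH:5][cH:1][cH:9]1.[H][H]`: H7-H5 forms, H7-C7 breaks and C5-H5 breaks. The reactant, `COC(=O)[C@@H:7]1[CH:9]=[CH:1][CH2:5]O1`, is a dihydrofuran carrying a methyl ester. Its five-membered ring runs through C7, the ring oxygen, C5, C1 and C9, with a double bond between C9 and C1. The products are `COC(=O)c1ccco1`, a furan that keeps the methyl ester, and dihydrogen, `[H][H]`.

The step drawn here, read from left to right, is a loss of dihydrogen from a five-membered ring (a 1,4-elimination across the ring).

Taken atom by atom, the reactant has two saturated ring carbons, C7 and C5, and each is bonded to the ring oxygen. C7 carries H7 and the ester group, and it is a stereocentre as drawn. C5 is a methylene carbon carrying H5 and one further hydrogen, and that further hydrogen stays on C5 in the furan. Between these two carbons lie C9 and C1, each with one hydrogen; C9 is bonded to C7, and C1 is bonded to C5.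

H7 and H5 leave the ring as one molecule, and the ring stays closed. The two bonds from the ring oxygen to C7 and C5 stand in both drawn structures. Within the carbon framework, C7-C9 rises to a double bond, C1-C5 rises to a double bond, and C9-C1 drops to a single bond. The single ring double bond of the reactant thus gives way to two in the furan, one on each side of the ring oxygen, and the stereocentre at C7 is gone.

The substitution at the two reacting carbons differs as drawn. The ester group stands directly on C7, one of the two carbons that give up a hydrogen, and its carbon stays bonded to C7 in the product. C5 carries hydrogens alone besides its two ring neighbours. Each of the two carbons has the ring oxygen as a neighbour, and each has one alkene carbon of the reactant as its other ring neighbour.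

A bond's progress is the share made of its change in Wiberg bond order from end to end of the path; the energies, electronic, in the gas phase, at B3LYP-D3(BJ)/def2-SVP, count from the minimum at the reactant end of the path. The barrier comes to 49.8 kcal/mol, the reaction energy to +6.6 kcal/mol. The saddle point in numbers: H7-H5 1.07 Å (bond order 0.41), H7-C7 1.50 Å (bond order 0.45) and C5-H5 1.48 Å (bond order 0.48). On the mean the three forming and breaking bonds have come 47% of their way at the saddle point; the 128 steps of its class computed alike show a median of 47%, eight of ten between 45% and 55%: this step lies inside that span. Cut in two at their median reaction energy, +10.1 kcal/mol, these steps part so: the less uphill half has its saddle points at a median of 45%, the other half at 48%: in this class the bonds have come less far at the saddle points of the less uphill steps; this step is of the less uphill half. Three classes, computed alike and ordered by their median reaction energies, each with that median and, behind it, the median of how far the bonds have come at its saddle points: 166 steps of the kind an intramolecular Diels-Alder reaction: -36.3 kcal/mol, 35%; 209 steps of the kind a four-electron ring opening of a 2H-oxete: -27.6 kcal/mol, 48%; this step's own class, 128 steps: +10.1 kcal/mol, 47%. Eight of ten or more of the steps of this step's class keep within 8 points of its median; allow for as much on a next step of the class; less far the less uphill that next step is.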